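`C[C:6](C(N)=O)=[O:8].C[CH2:7][CH2:4][OH:2]`

Start with what the drawing gives you: a ketone carbon, C6, carrying a methyl group and standing next to a primary amide carbon, and, as its partner, a three-carbon primary alcohol in which the methylene carbon C4 bears the hydroxyl oxygen O2 and the methylene carbon C7 bears a methyl group. Here is the reaction as drawn: `C[C:6](C(N)=O)=[O:8].C[CH2:7][CH2:4][OH:2]>>[O:2]=[CH2:4].C[C:6](C(N)=O)([OH:8])[CH2:7]C`. A class here gathers steps in which the same bonds change; in this step a carbon-carbon bond forms, a hydrogen-oxygen bond forms, a carbon-carbon bond breaks, a hydrogen-oxygen bond breaks, a carbon-oxygen single bond becomes a double bond and a carbon-oxygen double bond becomes a single bond; its fellow members are steps that start from two molecules, from a public data set, recomputed here. The class takes in which changing bonds share an atom and leaves out all else in a structure; in size the members go up to 10 non-hydrogen atoms.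

Take the molecules in turn. The ketone has O8 double-bonded to C6, and C6 holds no hydrogen. The alcohol has its hydroxyl hydrogen, H2, on O2, and its carbon chain runs from O2 through C4 and C7 to the methyl end.

Where does the hydrogen go? O2-H2 breaks and H2-O8 forms, which carries H2 from the alcohol oxygen to the ketone oxygen. And the carbon skeleton? C4-C7 breaks, which cuts the alcohol between its two methylene carbons. C7-C6 forms, which joins the ethyl fragment headed by C7 to the ketone carbon.

What happens to the two carbon-oxygen bonds? C4-O2 rises to a double bond, and C6-O8 drops to a single bond.

How many atoms make up the reacting ring? At the saddle point the reacting atoms form a ring of six atoms.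

What comes out? C4 and O2 leave as formaldehyde. The other product is a tertiary alcohol: C6 now bears a hydroxyl group and an ethyl group as its new substituents.

Geometries from B3LYP-D3(BJ)/def2-SVP; on them electronic energies in the gas phase, barriers from the separated molecules. From B3LYP/def2-SVP to B3LYP-D3(BJ)/def2-SVP this step's barrier goes from 69.4 kcal/mol to 59.9 kcal/mol: by -9.5 kcal/mol. In its class, 119 steps computed alike, the same change comes to -6.4 kcal/mol in the median and to between -8.1 kcal/mol and -5.0 kcal/mol in eight of ten: this step lies under the lower end of that span. What carries over to a next step computed alike is the barrier at B3LYP/def2-SVP plus the class's median, with an allowance of 1.7 kcal/mol, as an estimate of the barrier at B3LYP-D3(BJ)/def2-SVP: in the class itself that held for eight of ten or more of the steps. This step's own barriers, 69.4 kcal/mol at B3LYP/def2-SVP and 59.9 kcal/mol at B3LYP-D3(BJ)/def2-SVP, differ by 9.5 kcal/mol; adding the median gives 63.0 kcal/mol and leaves 3.1 kcal/mol: outside the allowance. This step is one of the 119 steps counted.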